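Note to self, for when I forget what "the barrier" means. Reaction as drawn: `N(c1cncc(Oc2cc(c[n:3]c2)F)n1)C(=O)c1cccc(c1)Cl.[CH2:5]([Br:2])C=C>>C([CH2:5][n+:3]1cc(cc(Oc2nc(NC(c3cccc(Cl)c3)=O)cnc2)c1)F)=C.[Br-:2]`. N3 is the ring nitrogen of the fluoropyridine ring, with no substituent of its own in the reactant, and its two ring neighbours are both carbons bearing hydrogen. The fluorine and the aryloxy oxygen each sit on the ring carbon beyond one of those neighbours. Behind that oxygen comes the pyrazine ring, which carries the amide and its chlorophenyl ring. C5 is a methylene with Br2 on one side and the vinyl group on the other. In the product, N3 carries the allyl group and a formal positive charge, and the bromide stands alone. N3-C5 forms and C5-Br2 breaks, in the same step.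

What happens here is a halide displacement at carbon by the ring nitrogen of a pyridine-type heteroarene.

How high is the saddle point of this step? Which kind of energy is being quoted, and where does the count begin? How many different numbers does this one saddle point carry?

For these notes: barriers count from the separated molecules, in gas-phase electronic energy, where nothing else is named. The neural network potential OrbMol v2 gave both geometries and energies. The calculation gives the step a barrier of 25.2 kcal/mol above the separated molecules, in electronic energy. The barrier belongs to one initial conformer.

Next kind of energy on my list: free energy. Grimme's treatment of low modes places each vibration's entropy between that of a harmonic oscillator and that of a free rotor, and the softer the vibration, the closer to the rotor, with zero-point energy and enthalpy left harmonic. The same saddle point carries a barrier of 40.2 kcal/mol above the isolated molecules, in free energy (Grimme's treatment of low modes, at 298 K and 1 atm). On the scale of free energy, the barrier from the separate molecules stands 15.0 kcal/mol above its value in electronic energy.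

Now the other question: from where is the barrier counted? With two partners there are two choices, the two molecules apart or the pair they form. Taking the pair, this step has a barrier of 32.3 kcal/mol above the partners' complex, in electronic energy. From the partners' complex the electronic barrier is 7.1 kcal/mol higher than from the separated molecules. The free-energy figure for the pair is a barrier of 34.4 kcal/mol above the two partners' complex, in free energy. The potential was trained to match ωB97M-V in def2-TZVPD.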